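`[Cl:1][C:5][Cl:8].FC(F)C[C:9]#[CH:7]>>FC(F)C[C:9]1=[CH:7][C:5]1([Cl:1])[Cl:8]`

`[Cl:1][C:5][Cl:8].CC(C)(C)C[C:9]#[CH:7]>>CC(C)(C)C[C:9]1=[CH:7][C:5]1([Cl:1])[Cl:8]`

The two reactions shown share their class: either one, taken from left to right as drawn, is an addition of a singlet carbene to an alkyne (a cyclopropene forms).

One group is swapped between the two structures: where the difluoromethyl member has a difluoromethyl group, the tert-butyl member has a tert-butyl group. In both members the left-hand side holds two separate molecules. One is the carbene, the same in both: C5 carries Cl1 and Cl8 and has no further bond. The other is a terminal alkyne, with C7 and C9 joined by a triple bond, a hydrogen on C7 and a methylene carbon on C9. The right-hand side holds one molecule, a cyclopropene with a three-membered ring. C5, C7 and C9 are the atoms of that ring. C5-C7 and C5-C9 are the new bonds, present on the right-hand side and absent on the left-hand side. C7-C9 is drawn triple on the left-hand side and double on the right-hand side, so one of its three bonds is gone; no pair of atoms loses its connection. The changed group sits on the methylene carbon, on both sides. That carbon is bonded to C9, which puts the group further off: one carbon stands between it and C9.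

The reaction energies compared are electronic ones, for the gas phase; a difference of 1.0 kcal/mol or less is too close to call; above that, the lower reaction energy is the more negative or less positive one; the structures of reactants and products were optimised once, at B3LYP-D3(BJ)/def2-SVP, and both levels use them; right-hand side less left-hand side, taken between the separate, relaxed molecules of the two sides: that is either member's reaction energy.

The reaction energies at B3LYP-D3(BJ)/def2-SVP are -71.7 kcal/mol (the difluoromethyl member) and -74.0 kcal/mol (the tert-butyl member): the tert-butyl member is lower in reaction energy by 2.3 kcal/mol.

At ωB97M-V/def2-TZVP, -66.3 kcal/mol is computed as the reaction energy of the difluoromethyl member, -67.5 kcal/mol as that of the tert-butyl member, so that the tert-butyl member lies 1.2 kcal/mol lower.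

Run the tert-butyl member's reaction forwards and the difluoromethyl member's backwards, on paper: the energy of that exchange is the tert-butyl member's reaction energy less the difluoromethyl member's.

From B3LYP-D3(BJ)/def2-SVP to ωB97M-V/def2-TZVP, +5.4 kcal/mol is the shift of the difluoromethyl member's reaction energy and +6.5 kcal/mol that of the tert-butyl member's; that takes the difference from -2.3 kcal/mol to -1.2 kcal/mol: a change of 1.1 kcal/mol.

The count for this class covers 177 pairs built from 135 reactions: this change of level shifts a reaction energy by 6.2 kcal/mol and the difference within a pair by 0.3 kcal/mol, median sizes; in eight pairs out of ten the difference changes by at most 0.8 kcal/mol; a lower member can be named at B3LYP-D3(BJ)/def2-SVP in 79 pairs: at ωB97M-V/def2-TZVP the same member is lower in 61, the other in none, and the call is too close in 18; this pair was itself counted.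

If the pair is a new one of this class, take the difference at ωB97M-V/def2-TZVP to be its value at B3LYP-D3(BJ)/def2-SVP: within 0.8 kcal/mol of that value eight times out of ten; in 61 of the 79 ranked pairs the lower member stays the same; for a single reaction energy the median shift is 6.2 kcal/mol, two times the difference's 0.3 kcal/mol or more; the counts compare one setting with the other and give no verdict on either level.

This pair's own difference changes by 1.1 kcal/mol between the two settings, outside the rule's 0.8 kcal/mol; and the tert-butyl member keeps the lower reaction energy from B3LYP-D3(BJ)/def2-SVP to ωB97M-V/def2-TZVP.

How often such an estimate holds was counted on some computed cases of the class; for further cases it may hold less often.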